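`[Cl:5][C:9][Cl:1].C1COC([C:2]#[CH:8])O1`

Read from the drawn structures, both reactions join the same carbene, `[Cl:5][C:9][Cl:1]`, to a carbon-carbon triple bond. Its carbon, C9, carries two chlorine atoms and adds across that triple bond, and C9-C8 and C9-C2 form in the same step. The two alkynes are `[CH:8]#[C:2]C1OCCO1` and `[CH:8]#[CH:2]`, and the products are `[Cl:5][C:9]1([Cl:1])[CH:8]=[C:2]1C1OCCO1` and `[Cl:5][C:9]1([Cl:1])[CH:8]=[CH:2]1`. In both alkynes C8 bears hydrogen. The one change stands on C2, where one member carries a ring and the hydrogen member carries hydrogen. The varied group thus stands directly on an atom that gains a bond. That ring holds two oxygen atoms and is attached through the saturated carbon between them.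

From the structures the forecaster reasoned that the carbene would act as an electrophile and that its empty orbital would reach for the pi system of the triple bond. The forecaster thought that the barrier would fall with a richer pi system and rise with a depleted one. The forecaster reasoned that the two oxygens would draw electron density away from the triple bond. The forecaster thought that the ring beside C2 would hinder the approach of the carbene. The forecaster concluded that the hydrogen member would have the lower barrier and that a definite gap would separate the two.

The level is ωB97M-V/def2-TZVP//B3LYP-D3(BJ)/def2-SVP in the gas phase and the energies are given in electronic energy, unless something else is named; a barrier is counted from the complex of the two partners. The blind forecast that the hydrogen member would have the lower barrier does not hold: the barrier in electronic energy above the complex of the two partners at ωB97M-V/def2-TZVP//B3LYP-D3(BJ)/def2-SVP in the gas phase for the hydrogen member, 8.5 kcal/mol, is higher than that for the 1,3-dioxolan-2-yl member, 5.2 kcal/mol. As to the size of the gap, the blind forecast of 2.0 kcal/mol for the gap by which the hydrogen member would lie below the other, both barriers taken in electronic energy above the complex of the two partners at ωB97M-V/def2-TZVP//B3LYP-D3(BJ)/def2-SVP in the gas phase, came out 5.3 kcal/mol too large. From one member to the other, the barrier in electronic energy above the complex of the two partners at ωB97M-V/def2-TZVP//B3LYP-D3(BJ)/def2-SVP in the gas phase of the 1,3-dioxolan-2-yl member lies 3.3 kcal/mol below that of the hydrogen member.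

The two transition states come next, bond by bond. The bond orders are of Wiberg's kind, in the IAO basis and the charges are IAO charges, at B3LYP-D3(BJ)/def2-SVP. The varied group stands on C2, and the bond that forms at that atom is C9-C2. For this bond, the share of its change in bond order that C9-C2 has made at the transition state of the 1,3-dioxolan-2-yl member, 19%, is smaller than that at the transition state of the hydrogen member, 26%. At C8, which bears hydrogen in both members, the bond in question is C9-C8, and the share of its change in bond order that C9-C8 has made at the transition state of the hydrogen member, 30%, is larger than that at the transition state of the 1,3-dioxolan-2-yl member, 24%. On the position of the saddle point along the path, the transition state is early in both members.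

The charges are the next thing to look at, beginning with the atom that bears the group. In the calculation, the charge on C2 at the transition state of the 1,3-dioxolan-2-yl member, -0.03 e, is more positive than that at the transition state of the hydrogen member, -0.16 e. At the two other carbon atoms of the forming ring, the two members are about the same in the charge on C9 and the charge on C8, all at the transition state.

Where the step ends, the reaction energy in electronic energy between the minima at the two ends of the path at ωB97M-V/def2-TZVP//B3LYP-D3(BJ)/def2-SVP in the gas phase for the 1,3-dioxolan-2-yl member, -64.2 kcal/mol, is lower than that for the hydrogen member, -63.1 kcal/mol. One further pair of barriers remains, taken from the method that supplied the geometries. The hydrogen member shows a barrier for the hydrogen member of 4.1 kcal/mol in electronic energy above the complex of the two partners at B3LYP-D3(BJ)/def2-SVP in the gas phase. Beside it stands a barrier for the 1,3-dioxolan-2-yl member of 2.0 kcal/mol in electronic energy above the complex of the two partners at B3LYP-D3(BJ)/def2-SVP in the gas phase.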